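I start at the reactant end of the path, with the step as drawn: `C1CC([C:9]2([C:4](=[O:6])[N-:1][Br:5])CC2)C1>>C1CC([C:9]2([N:1]=[C:4]=[O:6])CC2)C1.[Br-:5]`. The step drawn here, read from left to right, is a Hofmann rearrangement of an N-haloamide anion to an isocyanate and a halide ion.

I read the left side atom by atom. C9 is a carbon of a three-membered ring. C9 also carries a four-membered ring, attached through one of its ring carbons. The remaining bond of C9 goes to the carbonyl carbon C4. C4 holds O6 by a double bond and N1 by a single bond. N1 bears the formal negative charge and holds Br5.

Now the right side. Br5 stands alone there as the ion `[Br-]`, and it carries the negative charge. The organic product is `[O:6]=[C:4]=[N:1][C:9]1(C2CCC2)CC1`. N1 sits on C9 in it, and C4 stands between N1 and O6. Both rings on C9 are drawn the same on the two sides.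

I make my list. Two bonds must break: C9-C4 and N1-Br5. One new bond forms: C9-N1. C4-N1 rises to a double bond in the drawing. That settles what I have to follow.

I fix the conventions now: energies are given in electronic energy at B3LYP-D3(BJ)/ma-def2-SVP (with p functions on hydrogen) in a conductor-like polarizable continuum model of water and a barrier is counted from the minimum at the reactant end of the path, unless something else is named; the geometries were optimised in that medium too. Also, by bond order is meant the Wiberg bond order in the IAO basis.

I walk along the path. I watch the two bonds at the nitrogen, N1-Br5 and C9-N1, and I keep C9-C4 in view as well. In the calculation, at 26% of the stretch of the path in which the bonds change, the electronic energy at B3LYP-D3(BJ)/ma-def2-SVP (with p functions on hydrogen) in a conductor-like polarizable continuum model of water is 11.7 kcal/mol above the minimum at the reactant end of the path, with C9-N1 at 2.16 Å (bond order 0.15), C9-C4 at 1.60 Å (0.75), N1-Br5 at 2.42 Å (0.55).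

Where does the transition state lie? The transition state comes at 37% of the stretch of the path in which the bonds change. How high is it? The climb comes out as a barrier of 13.6 kcal/mol in electronic energy above the minimum at the reactant end of the path at B3LYP-D3(BJ)/ma-def2-SVP (with p functions on hydrogen) in a conductor-like polarizable continuum model of water. Right beside it stands a barrier of 17.3 kcal/mol in electronic energy above the minimum at the reactant end of the path at ωB97M-V/def2-TZVP//B3LYP-D3(BJ)/ma-def2-SVP (with p functions on hydrogen) in a conductor-like polarizable continuum model of water.

Is this transition state early, central or late? Early or late is judged here by the bond orders: on average the three forming and breaking bonds have come 42% of their way at the transition state (early under 40%, late over 60%), which makes it central; the place on the way, in per cent of the stretch, is a second measure.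

Do the three bonds change together or one after the other? Along the path C9-N1 lags behind N1-Br5, and along the path N1-Br5 changes before C9-C4. The path has a single stage.

I go on along the path. My attention moves to C9 and its two bonds, C9-N1 and C9-C4. I also check N1-Br5 once more. Along the path, at 74% of the stretch of the path in which the bonds change, the electronic energy at B3LYP-D3(BJ)/ma-def2-SVP (with p functions on hydrogen) in a conductor-like polarizable continuum model of water is 14.2 kcal/mol below the minimum at the reactant end of the path, with C9-N1 at 1.60 Å (bond order 0.76), C9-C4 at 1.98 Å (0.14), N1-Br5 at 2.98 Å (0.01).

The path goes on beyond the point at 74% of that stretch: the energy there is still 30.4 kcal/mol above the minimum at the product end of the path. The step has a reaction energy of -44.6 kcal/mol in electronic energy between the minima at the two ends of the path at B3LYP-D3(BJ)/ma-def2-SVP (with p functions on hydrogen) in a conductor-like polarizable continuum model of water.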